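Look at the reactant `C/N=[C:3](/C)[C:8](=[O:5])[O:1]O` before anything else, and ask what sits on each labelled atom. C3 is the imine carbon: it carries a double bond to a nitrogen that bears a methyl group, a methyl group of its own, and the acyl carbon C8. C8 in turn holds the carbonyl oxygen O5 and the peroxide oxygen O1, and O1 carries the terminal hydroxyl group. Now compare the products, `[O+:5]#[C-:8]` and `C/N=[C:3](/C)[O:1]O`. What has to happen? C3-O1 forms, C8-C3 breaks and C8-O1 breaks. C8 goes off with O5 alone, and O1 ends up on C3 with its hydroxyl group still attached. You can also see that C3, C8 and O1 are the three atoms that must make up a ring on the way, with O5 outside it.

What would you expect from the structures alone? A forecaster who saw no number pictured O1 sliding across from C8 to C3 as a bridging atom. It reasoned that C8 would have to look like the departing small molecule before it could let go of C3, so the forecaster expected C3-O1 to change before C8-C3. The forecaster argued that two bonds to C8 must be paid for before the new bonds pay anything back, so the barrier should be large. It thought the bridged arrangement should already look like the products, which to the forecaster meant a late transition state. Beyond the top, the forecaster expected a separate phase in which C8 would finally part from C3, giving a path in two stages.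

Now walk the path with me. Two conventions are needed at this point. For the energies, unless something else is named, an energy here is an electronic energy at B3LYP-D3(BJ)/def2-SVP in the gas phase, and a barrier is counted from the minimum at the reactant end of the path. For the bonding, the bond orders are of Wiberg's kind, in the IAO basis and the charges are IAO charges.

Where do the three atoms stand at the reactant end? Watch the distance from O1 to C3 and the two bonds on C8: at 1% of the stretch of the path in which the bonds change the electronic energy at B3LYP-D3(BJ)/def2-SVP in the gas phase is 11.3 kcal/mol above the minimum at the reactant end of the path, with C3-O1 at 2.33 Å (bond order 0.03), C8-C3 at 1.52 Å (0.91), C8-O1 at 1.38 Å (0.99).

Keep your eye on those same three contacts and go to the other end of the stretch. There, at 99% of that stretch the energy is 31.6 kcal/mol, with C3-O1 at 1.41 Å (bond order 0.94), C8-C3 at 2.28 Å (0.10), C8-O1 at 2.53 Å (0.02).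

Which of the three bonds moves at which place in between? You can pin each one down by its midpoint. For the bond from C8 to the peroxide oxygen, C8-O1 reaches half of its change at 58% of the stretch of the path in which the bonds change. For the new bond, C3-O1 reaches half of its change at 78% of that stretch, and for the carbon-carbon bond, C8-C3 reaches half of its change at 82% of that stretch. Turning to the sequence: the blind forecast that C3-O1 would change before C8-C3 along the path does not hold: along the path C3-O1 and C8-C3 change together. Along the path C8-O1 changes before C3-O1.

Does the path show separate phases? The blind forecast that the path would run in two stages holds: the path runs in two stages through a single transition state, with no minimum between them.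

Where does the top of the path lie? In the calculation the transition state lies at 72% of the stretch of the path in which the bonds change. As to its character, the blind forecast that the transition state would be late does not hold: judged by how far the bond changes have come, the transition state is central.

How high is that top? The path's own profile has a barrier in electronic energy above the minimum at the reactant end of the path at B3LYP-D3(BJ)/def2-SVP in the gas phase that comes to 68.4 kcal/mol. A single-point energy on the same geometries yields a barrier in electronic energy above the minimum at the reactant end of the path at ωB97M-V/def2-TZVP//B3LYP-D3(BJ)/def2-SVP in the gas phase that comes to 71.1 kcal/mol. On the height, then: the blind forecast of 42.0 kcal/mol for the barrier in electronic energy above the minimum at the reactant end of the path at B3LYP-D3(BJ)/def2-SVP in the gas phase came out 26.4 kcal/mol too low.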